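Which bonds does this step make, and which does it break: `[CH2:3]=[N+:9]=[N-:1].O=[N+]([O-])c1cccc([C:6]#[CH:5])c1>>O=[N+]([O-])c1cccc([C:6]2=[CH:5][N:1]=[N:9][CH2:3]2)c1`?

The step drawn here, read from left to right, is a 1,3-dipolar cycloaddition of a diazo compound to an alkyne.

The bonds to be made are C3-C6 and N1-C5, and the bonds to be given up are multiple bonds, each of which keeps its atoms joined. On the left stand two molecules. One is diazomethane, a chain of three heavy atoms: C3 carries two hydrogens and a double bond to N9, N9 carries a formal positive charge, and N1 at the end of the chain carries a formal negative charge. The other is a benzene ring with a nitro group and an ethynyl group on ring carbons that have one ring carbon between them; within the ethynyl group, C6 is bonded to the benzene ring and C5 carries one hydrogen. On the right stands one molecule, a five-membered ring of C3, C6, C5, N1 and N9 in that order, with the nitrophenyl group on C6. C3-N9 drops to a single bond, and C3 is a methylene carbon between N9 and C6. The triple bond C6-C5 becomes a double bond inside the ring, and C5 bears one hydrogen. N1 and N9 are joined by a double bond and carry no formal charge.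

Both levels are run on one set of geometries, from B3LYP-D3(BJ)/def2-SVP; the comparison is of electronic energies in the gas phase; each reaction energy is taken between the separate, relaxed molecules of the two sides. The reaction energy of this step is -49.4 kcal/mol at B3LYP/def2-SVP, -55.0 kcal/mol at B3LYP-D3(BJ)/def2-SVP: a shift of -5.6 kcal/mol. In this class, with 479 steps counted, the shift has its median at -7.3 kcal/mol; -9.5 kcal/mol to -5.5 kcal/mol holds eight of ten; this step is among those counted and lies inside that span. With a further step of this class in hand, the estimate of the reaction energy at B3LYP-D3(BJ)/def2-SVP is the value at B3LYP/def2-SVP less 7.3 kcal/mol, give or take 2.2 kcal/mol, that span's farthest reach from its median; that margin is on the change of level alone. For this step the rule yields -49.4 kcal/mol less 7.3 kcal/mol, that is -56.7 kcal/mol, where B3LYP-D3(BJ)/def2-SVP gives -55.0 kcal/mol, 1.7 kcal/mol away, inside the margin.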